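`[CH:9]#[N+:1][O-:4].COc1ccc(C[C:2]#[CH:6])cc1`

On the nitrile oxide a single hydrogen sits on C9, the carbon end of the chain C9, N1, O4; on the alkyne a hydrogen sits on C6, and C2 carries a methylene group that links it to a para-methoxyphenyl ring: `[CH:9]#[N+:1][O-:4].COc1ccc(C[C:2]#[CH:6])cc1>>COc1ccc(C[c:2]2[cH:9][n:1][o:4][cH:6]2)cc1`. The step drawn here, read from left to right, is a 1,3-dipolar cycloaddition of a nitrile oxide to an alkyne. In the nitrile oxide, N1 bears the formal positive charge and O4 the formal negative charge. The second molecule is a terminal alkyne, with C2 and C6 as its triply bonded carbons. The new bond C9-C2 forms between the carbon of the nitrile oxide and the substituted alkyne carbon. The new bond O4-C6 forms between the oxygen of the nitrile oxide and the terminal alkyne carbon. C9-N1 and C2-C6 are each drawn triple on the left of the arrow and stand as ring bonds on the right. The product is an isoxazole, a ring of five atoms in the sequence C2, C9, N1, O4, C6, with no formal charge on N1 or O4. The structures are the gas-phase ones throughout, and a solvent model is laid on them in single-point calculations; the level is B3LYP-D3(BJ)/def2-SVP throughout, and the kind of energy is electronic; every barrier is taken from the separated molecules. For this step a barrier of 11.3 kcal/mol in the gas phase stands beside one of 13.8 kcal/mol in a conductor-like polarizable continuum model of acetonitrile: the change of medium shifts the barrier by +2.5 kcal/mol. In the class as counted, 285 steps, the same change of medium shifts the barrier by +2.0 kcal/mol in the median, and by +1.1 kcal/mol to +2.9 kcal/mol in eight of ten; this step is one of the counted; it lies within that span. Where a further step of this class comes in, add 2.0 kcal/mol to the value in the gas phase, and the result estimates that step's barrier in the conductor-like model of acetonitrile; the margin that goes with the estimate is 0.9 kcal/mol, the span's greatest distance from the median; what the margin covers is the shift's spread among the counted steps, not a model's error. Taking this step as the case, 11.3 kcal/mol plus 2.0 kcal/mol is 13.3 kcal/mol, while the conductor-like model of acetonitrile gives 13.8 kcal/mol, and that leaves 0.5 kcal/mol, inside the margin; with nothing added the gap would be 2.5 kcal/mol.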